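`C[C:1](=[CH2:6])[C:9](F)=[CH2:3].FC[CH:4]=[O:2]`

Both reactions start from the same diene, `[CH2:6]=[C:1](C)[C:9](=[CH2:3])F`, in which a fluorine sits on C9 and a methyl group on C1. C9 carries the diene end C3, and C1 carries the other end, C6. Each aldehyde brings the carbonyl carbon C4 and the oxygen O2. The one change lies in the group on the carbon next to C4: `O=CCF` has a fluorine there and makes the fluoro member, and `O=CCc1cccnc1` has a 3-pyridyl ring there and makes the 3-pyridyl member. The fluoro reaction is drawn as `C[C:1](=[CH2:6])[C:9](F)=[CH2:3].FC[CH:4]=[O:2]>>C[C:1]1=[C:9](F)[CH2:3][O:2][C@H:4](CF)[CH2:6]1`. C6-C4 and C3-O2 form, and a ring of six atoms closes. C1-C9 rises to a double bond. C6-C1 drops to a single bond, C9-C3 drops to a single bond and C4-O2 drops to a single bond. The changed group therefore stands next to C4, an atom that gains a bond, and on no reacting atom itself.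

The forecaster pictured the aldehyde as the electron-poor partner of the methylated diene. It reasoned that any group making C4 more electrophilic should lower the barrier. The forecaster thought the fluorine would draw density from C4 through the sigma framework and polarise the carbonyl further. It judged the 3-pyridyl group to be only weakly withdrawing at the carbonyl. A contact between the ring and the diene would be a small help by comparison. The forecaster expected the fluoro member to have the lower barrier and guessed a figure for the gap.

The level is ωB97M-V/def2-TZVP//B3LYP-D3(BJ)/def2-SVP in the gas phase, the energies are given in electronic energy and a barrier is counted from the separated molecules, unless something else is named. On the direction of the effect, the blind forecast that the fluoro member would have the lower barrier holds: the barrier in electronic energy above the separated molecules at ωB97M-V/def2-TZVP//B3LYP-D3(BJ)/def2-SVP in the gas phase for the 3-pyridyl member, 26.7 kcal/mol, is higher than that for the fluoro member, 23.9 kcal/mol. The blind forecast of 1.5 kcal/mol for the gap by which the fluoro member would lie below the other, both barriers taken in electronic energy above the separated molecules at ωB97M-V/def2-TZVP//B3LYP-D3(BJ)/def2-SVP in the gas phase, came out 1.3 kcal/mol too small, which counts as a hit. In the calculation, the barrier in electronic energy above the separated molecules at ωB97M-V/def2-TZVP//B3LYP-D3(BJ)/def2-SVP in the gas phase of the 3-pyridyl member lies 2.8 kcal/mol above that of the fluoro member.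

The next place to look is the transition state of each member, where the reacting atoms form a ring of six atoms on the endo path. For what comes now, charges are IAO charges and bond orders are Wiberg bond orders in the IAO basis, at B3LYP-D3(BJ)/def2-SVP. The bond to ask about is C6-C4, the one that ends on C4, and beside it stands C3-O2. At the transition state of the fluoro member, C3-O2 is less advanced than C6-C4. Likewise, at the transition state of the 3-pyridyl member, C3-O2 is less advanced than C6-C4. Across the reacting atoms, the two members are about the same in the mean share of their change in bond order that the two forming bonds have made, the charge on C6, the charge on C3, the charge on C4, the charge on O2 and the synchronicity, all at the transition state. Along the path, the transition state is central in both members. Each product keeps the fluorine on C9 and the methyl group on C1, now on the ring double bond. At the product end of the step, the reaction energy in electronic energy between the separate, relaxed molecules of the two sides at ωB97M-V/def2-TZVP//B3LYP-D3(BJ)/def2-SVP in the gas phase for the fluoro member, -29.1 kcal/mol, and that for the 3-pyridyl member, -28.3 kcal/mol, are about the same. One further pair of barriers comes from the geometry calculations themselves: the barrier in electronic energy above the separated molecules at B3LYP-D3(BJ)/def2-SVP in the gas phase for the 3-pyridyl member, 20.3 kcal/mol, is higher than that for the fluoro member, 16.7 kcal/mol.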